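Faced with `C[S:8]Cc1cccc(Cl)c1.CC(=O)[CH2:3][Br:7]>>CC(=O)[CH2:3][S@+:8](C)Cc1cccc(Cl)c1.[Br-:7]`, the forecaster pictured S8 attacking C3 from the side opposite Br7. As drawn, from left to right, this step is a bimolecular alkylation of a sulfide by an alkyl halide to a sulfonium salt. Partner A is `C[S:8]Cc1cccc(Cl)c1`, which bears S8, and partner B is `CC(=O)[CH2:3][Br:7]`, which bears C3 and Br7.

The forecaster reasoned that two neutral molecules turning into an ion pair would build up charge along the path, and that the surrounding medium would stabilise the separating charges and lower the barrier. The carbonyl group next to C3 was expected to delocalise the partial negative charge on that carbon, and to activate the substrate beyond a simple primary alkyl bromide. Bromide should be a good leaving group, with a long and polarizable bond to carbon. Soft, polarizable sulfur should suit the soft carbon centre well. The forecaster judged that the benzyl group with its meta chlorine would make the sulfur marginally less nucleophilic than that of a simple dialkyl sulfide. From these points the forecaster inferred a value for the barrier in electronic energy above the separated molecules. The forecaster expected S8-C3 and C3-Br7 to be stretched beyond their equilibrium lengths at the transition state, and to reach the same length there. The activating carbonyl group and the polar medium were expected to balance the tendency of charge-creating substitutions to be late, so the transition state should be central.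

Now the path itself: the path has a single stage, and its saddle point carries a single imaginary frequency of 385i cm-1. S8-C3 makes up 53% of the stretching of the two forming and breaking bonds in the imaginary mode, and C3-Br7 makes up 47% of the stretching of the two forming and breaking bonds in the imaginary mode. The bond to bromine enters with C3-Br7 measuring 1.99 Å at the reactant end of the path. In the optimised saddle structure the same bond shows C3-Br7 measuring 2.51 Å at the transition state. The forecast of 2.45 Å for C3-Br7 was 0.06 Å too short, which counts as a hit. The link between sulfur and the reacting carbon appears there with S8-C3 measuring 2.43 Å. The forecast of 2.45 Å for S8-C3 was 0.02 Å too long, which counts as a hit. The product `CC(=O)[CH2:3][S@+:8](C)Cc1cccc(Cl)c1` closes the path with S8-C3 measuring 1.81 Å at the product end of the path.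

The energies come next. What follows is electronic energy at B3LYP-D3(BJ)/def2-TZVP on geometries from B3LYP-D3(BJ)/ma-def2-SVP (with p functions on hydrogen) in a conductor-like polarizable continuum model of acetonitrile wherever nothing else is named, with each barrier counted from the separated molecules; the geometries were optimised in that medium too. Turning to the frontier orbitals of the two partners, the gap from the HOMO of partner A to the LUMO of partner B at B3LYP-D3(BJ)/ma-def2-SVP (with p functions on hydrogen), 4.4 eV, is smaller than the gap from the HOMO of partner B to the LUMO of partner A at B3LYP-D3(BJ)/ma-def2-SVP (with p functions on hydrogen), 6.5 eV. The cost of reaching the saddle point splits into three terms: the 0.4 kcal/mol of electronic energy to distort partner A, the 24.2 kcal/mol of electronic energy to distort partner B and the electronic interaction energy of -17.5 kcal/mol between them add up to the barrier of 7.1 kcal/mol in electronic energy above the separated molecules at B3LYP-D3(BJ)/ma-def2-SVP (with p functions on hydrogen) in a conductor-like polarizable continuum model of acetonitrile. For the step as a whole, the calculation arrives at a reaction energy of -9.0 kcal/mol in electronic energy between the separate, relaxed molecules of the two sides at B3LYP-D3(BJ)/def2-TZVP//B3LYP-D3(BJ)/ma-def2-SVP (with p functions on hydrogen) in a conductor-like polarizable continuum model of acetonitrile. The climb comes out as a 7.5 kcal/mol barrier in electronic energy above the separated molecules at B3LYP-D3(BJ)/def2-TZVP//B3LYP-D3(BJ)/ma-def2-SVP (with p functions on hydrogen) in a conductor-like polarizable continuum model of acetonitrile. The blind forecast of 18.0 kcal/mol for the barrier in electronic energy above the separated molecules at B3LYP-D3(BJ)/def2-TZVP//B3LYP-D3(BJ)/ma-def2-SVP (with p functions on hydrogen) in a conductor-like polarizable continuum model of acetonitrile was 10.5 kcal/mol too high.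

What remains is the electronic picture of the saddle point. Bond orders are Wiberg bond orders in the IAO basis and charges are IAO charges, at B3LYP-D3(BJ)/ma-def2-SVP (with p functions on hydrogen). Br7 carries a charge of -0.09 e on Br7 at the reactant end of the path and then a charge of -0.57 e on Br7 at the transition state. S8 carries a charge of 0.07 e on S8 at the reactant end of the path and then a charge of 0.34 e on S8 at the transition state. C3 carries a charge of -0.30 e on C3 at the reactant end of the path and then a charge of -0.22 e on C3 at the transition state. Between the partners, partner A has given up 0.42 e of charge at the transition state, and partner B has taken up 0.42 e of charge at the transition state. The two partial bonds of the saddle structure show S8-C3 with a bond order of 0.40 at the transition state and C3-Br7 with a bond order of 0.42. How far have they come? S8-C3 has made 41% of its change in bond order, and C3-Br7 has made 57% of its change in bond order. The two forming and breaking bonds have made 49% of their change in bond order on average. The blind forecast that the transition state would be central holds: the transition state is central. B3LYP-D3(BJ)/def2-TZVP puts this step's barrier too low: on the same geometries ωB97M-V/def2-TZVP gives 15.2 kcal/mol.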